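`C[C:1]([CH3:9])=[C:4](C)/[CH:7]=[N:5]/CC#N`

One bond has to be made, H9-N5, and one has to be broken, H9-C9, in the reaction `C[C:1]([CH3:9])=[C:4](C)/[CH:7]=[N:5]/CC#N>>C[C:1](=[CH2:9])/[C:4](C)=[CH:7]\[NH:5]CC#N`. As drawn, from left to right, this step is a [1,5] sigmatropic shift of hydrogen from a methyl group, cis to the imine carbon and facing the lone pair of nitrogen, to the nitrogen of a 1-azadiene, giving a dienamine. The reactant is an open chain whose reacting heavy atoms run C9, C1, C4, C7, N5. C9 is a methyl carbon bearing H9 and two further hydrogens, and it is bonded to C1, which carries a second methyl group and is joined to C4 by a double bond. C4 bears a methyl group of its own and a single bond to C7. C7 bears one hydrogen and is joined to N5 by a double bond, and N5 carries a cyanomethyl group and, as drawn, no hydrogen. In the same step, C9-C1 rises to a double bond, C1-C4 drops to a single bond, C4-C7 rises to a double bond and C7-N5 drops to a single bond. The product has a methylene end at C9, and N5 now bears the former H9, joined there by a new N-H bond, beside C7 and the cyanomethyl group. Harmonic frequencies, geometries and energies all come from B3LYP-D3(BJ)/def2-SVP; an ideal gas, 1 atm, 298.15 K; both barriers are heights above the reactant at its lowest located minimum; throughout this class one molecule passes through the saddle point. A free energy of activation holds more than the electronic barrier: the changes in zero-point energy and thermal enthalpy, and the entropy change times minus the temperature. The correction of -1.5 kcal/mol carries this step's electronic barrier, 25.1 kcal/mol, to the barrier in free energy, 23.6 kcal/mol. 193 steps of the class are counted: their median correction is -1.8 kcal/mol, and four of five run from -2.2 kcal/mol to -1.2 kcal/mol; this step's correction lies inside that range. A margin of 0.6 kcal/mol around the electronic barrier less 1.8 kcal/mol took in at least four in five of these steps: keep it for a further step. Here: 23.3 kcal/mol with the median correction, 23.6 kcal/mol by the calculation: 0.3 kcal/mol apart, inside the margin.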